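I look at the reacting atoms in `C=C[C:3]#[N+:8][O-:4].COc1ccc(S(=O)(=O)[C:2]#[N:9])cc1>>C=C[c:3]1[n:8][o:4][c:2](S(=O)(=O)c2ccc(OC)cc2)[n:9]1`. C3 carries a vinyl group and is triple-bonded to N8. N8 bears a positive formal charge and is bonded to O4, which bears a negative one. I turn to the other partner. C2 carries a sulfonyl group and is triple-bonded to N9. The sulfur also holds a benzene ring, and that ring carries a methoxy group. Two bonds form: C3-N9 and O4-C2. C3, N8, O4, C2 and N9 make up the five-membered ring of the product. The step drawn here, read from left to right, is a 1,3-dipolar cycloaddition of a nitrile oxide to a cyano group.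

Now I set out what is open. How high is the saddle point above the two separated molecules? What becomes of that number when I change the kind of energy? What becomes of it when I keep the geometries and change the level? Where does the step end?

I fix my starting point: what follows is electronic energy at ωB97M-V/def2-TZVP on geometries from B3LYP-D3(BJ)/def2-SVP in the gas phase, with each barrier counted from the separated molecules, wherever nothing else is named. The calculation finds a barrier that comes to 9.6 kcal/mol in electronic energy above the separated molecules at ωB97M-V/def2-TZVP//B3LYP-D3(BJ)/def2-SVP in the gas phase.

I go on to the next kind of energy. Adding the zero-point term, I have a barrier that comes to 10.4 kcal/mol in electronic energy with zero-point energy above the separated molecules at ωB97M-V/def2-TZVP//B3LYP-D3(BJ)/def2-SVP in the gas phase. Enthalpy comes next, and the step has a barrier that comes to 9.9 kcal/mol in enthalpy above the separated molecules at ωB97M-V/def2-TZVP//B3LYP-D3(BJ)/def2-SVP in the gas phase. I move to free energy. The harmonic treatment brings a barrier that comes to 22.9 kcal/mol in free energy (harmonic, 1 atm) above the separated molecules at ωB97M-V/def2-TZVP//B3LYP-D3(BJ)/def2-SVP in the gas phase. Treating the low modes after Grimme, I arrive at a barrier that comes to 23.9 kcal/mol in free energy (low modes after Grimme, 1 atm) above the separated molecules at ωB97M-V/def2-TZVP//B3LYP-D3(BJ)/def2-SVP in the gas phase.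

One choice remains. For dissolved molecules, the standard state of a free energy is the reference concentration, the molar one, at which each species is counted, in place of a reference pressure. I switch to it. The harmonic treatment now brings a barrier that comes to 21.0 kcal/mol in free energy (harmonic, 1 M) above the separated molecules at ωB97M-V/def2-TZVP//B3LYP-D3(BJ)/def2-SVP in the gas phase. With the Grimme treatment, I reach a barrier that comes to 22.0 kcal/mol in free energy (low modes after Grimme, 1 M) above the separated molecules at ωB97M-V/def2-TZVP//B3LYP-D3(BJ)/def2-SVP in the gas phase.

Next I return to bare electronic energy and keep the same geometries. I change only the level. The barrier in electronic energy above the separated molecules in the gas phase, always with the saddle point and the minima on both sides as optimised at B3LYP-D3(BJ)/def2-SVP, comes to 5.4 kcal/mol at B3LYP-D3(BJ)/def2-SVP, 10.6 kcal/mol at B3LYP/6-31G(d), 10.1 kcal/mol at M06-2X/6-311+G(d,p), 5.8 kcal/mol at PBE0-D3(BJ)/def2-SVP and 9.6 kcal/mol at ωB97M-V/def2-TZVP. I take the shifts one at a time. Set against B3LYP-D3(BJ)/def2-SVP, B3LYP/6-31G(d)//B3LYP-D3(BJ)/def2-SVP raises the barrier, counted from the separated molecules, by 5.2 kcal/mol; both barriers are in electronic energy in the gas phase. Next, set against B3LYP-D3(BJ)/def2-SVP, M06-2X/6-311+G(d,p)//B3LYP-D3(BJ)/def2-SVP raises the barrier, counted from the separated molecules, by 4.7 kcal/mol; both barriers are in electronic energy in the gas phase. And then, set against B3LYP-D3(BJ)/def2-SVP, PBE0-D3(BJ)/def2-SVP//B3LYP-D3(BJ)/def2-SVP moves the barrier, counted from the separated molecules, by 0.4 kcal/mol: the two values count as about the same; both barriers are in electronic energy in the gas phase.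

I follow the path down to its end, the five-membered ring. The path shows a -49.1 kcal/mol reaction energy in electronic energy between the minima at the two ends of the path at B3LYP-D3(BJ)/def2-SVP in the gas phase. The step ends with a -55.6 kcal/mol reaction energy in electronic energy between the minima at the two ends of the path at ωB97M-V/def2-TZVP//B3LYP-D3(BJ)/def2-SVP in the gas phase.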